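The reactant `C[Si:9](C)(C)[C@H:5]1[CH:1]=[CH:7][CH:3]=[C:4]1C(=O)C(F)(F)F` carries two groups on neighbouring ring carbons. A trimethylsilyl group stands on C5, the one saturated carbon of the ring, which also bears a hydrogen. A trifluoroacetyl group stands on C4, joined to the ring through its carbonyl carbon, and C4 bears no hydrogen. The ring of the reactant consists of five carbon atoms and holds two double bonds. Going round it from the silyl-bearing carbon on the side away from the acyl group, one meets C1, which bears a hydrogen and no group, then C7 and C3, each with one hydrogen, and then C4, which closes the ring back to C5. C1 is doubly bonded to C7, and C3 is doubly bonded to C4.

In the reaction the silyl group moves around the ring from C5 to its neighbour C1: Si9-C1 forms and Si9-C5 breaks in the same step. The double bonds of the ring change places in that step as well. C5-C4 rises to a double bond and so does C7-C3, whereas C1-C7 and C3-C4 each drop to a single bond.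

The product `C[Si:9](C)(C)[C@@H:1]1[CH:5]=[C:4](C(=O)C(F)(F)F)[CH:3]=[CH:7]1` is again a five-membered ring with two double bonds. Its saturated carbon is C1, which bears the trimethylsilyl group and its hydrogen. C5 keeps its hydrogen and now stands between C1 and C4. The trifluoroacetyl group stays on C4, so in the product this group is attached one ring atom away from the silyl-bearing carbon, with C5 between them.

A card of this reaction's class is counted over 43 reactions that we have computed ourselves, each with a path that joins its two ends; each is, as drawn, a [1,5]-sigmatropic shift of a silyl group around a cyclopentadiene ring; all of them are computed here along the path that moves the silyl group from the saturated ring carbon to the neighbouring ring carbon on the side away from the ring's other group, and start from a 5-(dimethylsilyl)cyclopentadiene with a group at position 1, a 5-silylcyclopentadiene with a group at position 1 or a 5-(trimethylsilyl)cyclopentadiene with a group at position 1; of this reaction the same holds, and the card was counted without it. Energies are electronic energies at ωB97M-V/def2-TZVP//B3LYP-D3(BJ)/def2-SVP in the gas phase; a barrier counts from the minimum at the reactant end of the path. Eight of ten barriers of the card lie between 12.3 kcal/mol and 14.3 kcal/mol; the median, 12.8 kcal/mol, is the estimate for this reaction. With each member left out in turn, the median of the others misses its barrier by 0.7 kcal/mol on the mean and comes within two kcal/mol for 91% of them. Calculated, this reaction's barrier is 7.7 kcal/mol. Against the card's middle eight tenths this barrier lies under the span's lower end. The estimate is 5.1 kcal/mol too high; this miss is larger than the card's mean error, 0.7 kcal/mol. At the saddle point, for Si9-C1 eight of ten of the card's reactions have 2.14 Å to 2.20 Å; their median, the estimate, is 2.15 Å, and the calculation gives 2.27 Å, 0.12 Å from it; for Si9-C5 eight of ten of the card's reactions have 2.14 Å to 2.19 Å; their median, the estimate, is 2.16 Å, and the calculation gives 2.22 Å, 0.06 Å from it. As judged by how far its bonds have changed, the saddle point is central.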